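Two reactions to keep apart: the tert-butyl member, `CC(C)(C)[S@@H+:8][Si-:7](C)C>>CC(C)(C)[S:8][SiH:7](C)C`, and the methyl member, `C[Si-:7](C)[S@@H+:8]C>>C[SiH:7](C)[S:8]C`.

The two reactions shown share their class: either one, taken from left to right as drawn, is a shift of a hydrogen from sulfur to silicon in the Lewis adduct of a silylene with a single thiol molecule, the second half of the insertion into the S-H bond, computed in the gas phase.

One swap separates them: the group on S8 is a tert-butyl group in the tert-butyl member and a methyl group in the methyl member. Left-hand side, in both: S8 is bonded to Si7, to H8 and to that group, and it carries the formal positive charge; Si7 carries the formal negative charge and two methyl groups of its own. Right-hand side, in both: a neutral molecule with no formal charges, where Si7 holds S8, the former H8 and its two methyl groups, and S8 has just two neighbours, Si7 and the varied group. The Si7-H8 bond is new on the right; the S8-H8 bond is gone. The varied group sits directly on S8 on each side, so it is attached to an atom whose bonds change.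

The structures of reactants and products were optimised once, at B3LYP-D3(BJ)/def2-SVP, and both levels use them; one definition serves both members: right-hand side less left-hand side, taken between the reactant and the product, each at its lowest located minimum; gas phase and electronic energy are common to the four reaction energies; reaction energies are ranked with their signs, the more negative being the lower, and not ranked at 1.0 kcal/mol or less apart.

The tert-butyl member's reaction energy at B3LYP/def2-SVP amounts to -51.6 kcal/mol, the methyl member's to -53.8 kcal/mol; the difference comes to 2.2 kcal/mol, and the lower value belongs to the methyl member.

The tert-butyl member has a reaction energy of -50.2 kcal/mol at B3LYP-D3(BJ)/def2-SVP, the methyl member one of -52.5 kcal/mol: the methyl member is lower in reaction energy by 2.3 kcal/mol.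

Run the methyl member's reaction forwards and the tert-butyl member's backwards, on paper: the energy of that exchange is the methyl member's reaction energy less the tert-butyl member's.

The tert-butyl member's reaction energy shifts by +1.4 kcal/mol between B3LYP/def2-SVP and B3LYP-D3(BJ)/def2-SVP; the methyl member's shifts by +1.3 kcal/mol; the difference was -2.2 kcal/mol and becomes -2.3 kcal/mol: a change of 0.1 kcal/mol.

Within the class (123 counted pairs from 117 reactions), a pair's difference changes by a median of 1.1 kcal/mol, against 0.8 kcal/mol for a reaction energy alone, both as sizes; in eight pairs out of ten the change is 2.2 kcal/mol or less; a lower member is named at B3LYP/def2-SVP in 53 pairs; at B3LYP-D3(BJ)/def2-SVP that member stays lower in 26, gives way in 5, and the call is too close in 22; this pair was itself counted for the class.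

Looking ahead to the next pair of this class, the difference at B3LYP/def2-SVP serves as the estimate at B3LYP-D3(BJ)/def2-SVP, to within 2.2 kcal/mol eight times out of ten; in 26 of the 53 ranked pairs the lower member stays the same; single reaction energies are shifted no more than differences in this class: 0.8 kcal/mol against 1.1 kcal/mol in the median; what is measured is the change of level, not the error of either level.

Carried over unchanged, this pair's difference would be off by 0.1 kcal/mol, within the 2.2 kcal/mol allowed; and the methyl member keeps the lower reaction energy from B3LYP/def2-SVP to B3LYP-D3(BJ)/def2-SVP.

How often such an estimate holds was counted on some computed cases of the class; for further cases it may hold less often.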